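What does the drawing settle, with no number in hand? The nitrile sulfide `FC(F)(F)[C:1]#[N+:4][S-:2]` bears a trifluoromethyl group on its carbon end, C1; its other end is S2, and N4 stands between them. The alkene `C[C:8](C)=[CH:7]CC#N` has two methyl groups on C8 and a cyanomethyl arm on C7. The reaction as drawn, `FC(F)(F)[C:1]#[N+:4][S-:2].C[C:8](C)=[CH:7]CC#N>>C[C:8]1(C)[C:1](C(F)(F)F)=[N:4][S:2][C@H:7]1CC#N`, forms C1-C8 and S2-C7. The product `C[C:8]1(C)[C:1](C(F)(F)F)=[N:4][S:2][C@H:7]1CC#N` holds a five-membered ring. The hydrogen member starts from `[CH:1]#[N+:4][S-:2]`, with a hydrogen on C1, and from the same alkene. The one change sits on C1, an atom that gains a bond.

What should that change do? The forecaster reasoned that the trifluoromethyl group should lower the accepting orbital of the nitrile sulfide and so tighten its interaction with the donating orbital of the alkene. It expected the group to meet the two methyl groups on C8 and to cancel part of that electronic gain. The forecaster concluded that the electronic gain would dominate, and that the trifluoromethyl member would have the lower barrier. It guessed a size for the gap as well.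

Unless something else is named, an energy here is an electronic energy at ωB97M-V/def2-TZVP on geometries from B3LYP-D3(BJ)/def2-SVP in the gas phase, and a barrier is counted from the separated molecules. Which way do the two barriers lie? The blind forecast that the trifluoromethyl member would have the lower barrier holds: the barrier in electronic energy above the separated molecules at ωB97M-V/def2-TZVP//B3LYP-D3(BJ)/def2-SVP in the gas phase for the hydrogen member, 10.6 kcal/mol, is higher than that for the trifluoromethyl member, 7.6 kcal/mol. From one member to the other, the barrier in electronic energy above the separated molecules at ωB97M-V/def2-TZVP//B3LYP-D3(BJ)/def2-SVP in the gas phase of the trifluoromethyl member lies 3.0 kcal/mol below that of the hydrogen member. The blind forecast of 2.0 kcal/mol for the gap by which the trifluoromethyl member would lie below the other, both barriers taken in electronic energy above the separated molecules at ωB97M-V/def2-TZVP//B3LYP-D3(BJ)/def2-SVP in the gas phase, came out 1.0 kcal/mol too small, which counts as a hit.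

The barriers leave open what the atoms are doing at the saddle point, and that has to be examined bond by bond. C1 bears the changed group. The bond to ask about next is C1-C8. How long is it in each member? C1-C8 at the transition state of the trifluoromethyl member, 2.29 Å, is longer than that bond at the transition state of the hydrogen member, 2.21 Å.

Charges enter now. By bond order is meant the Wiberg bond order in the IAO basis, by charge the IAO charge, at B3LYP-D3(BJ)/def2-SVP. The other forming bond still needs asking about, along with the two alkene carbons. The two members are about the same in the S2-C7 distance, the charge on C8 and the charge on C7, all at the transition state.

What sits on the two ends of the nitrile sulfide at that point? At the carbon end, the charge on C1 at the transition state of the hydrogen member, -0.05 e, is more negative than that at the transition state of the trifluoromethyl member, 0.01 e. At the sulfur end, the charge on S2 at the transition state of the trifluoromethyl member, 0.08 e, is more positive than that at the transition state of the hydrogen member, 0.01 e.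

Where on the path do the two saddle points stand? The transition state is early in both members. And where does the step end? The reaction energy in electronic energy between the separate, relaxed molecules of the two sides at ωB97M-V/def2-TZVP//B3LYP-D3(BJ)/def2-SVP in the gas phase for the trifluoromethyl member, -61.0 kcal/mol, is lower than that for the hydrogen member, -52.1 kcal/mol.

How far does the barrier gap hang on the level of theory? The barrier in electronic energy above the separated molecules at B3LYP-D3(BJ)/def2-SVP in the gas phase for the trifluoromethyl member, 2.2 kcal/mol, is lower than that for the hydrogen member, 5.8 kcal/mol.

Does the C1-C8 distance at the transition state go along with the barrier here?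

In this pair the lower barrier in electronic energy above the separated molecules at ωB97M-V/def2-TZVP//B3LYP-D3(BJ)/def2-SVP in the gas phase goes with the longer C1-C8 distance at the transition state.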